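Look at the reaction as drawn, `[CH:4]#[N+:6][CH2-:8].COC(=O)C1=CC(=O)[CH:2]=[CH:3]C1=O>>COC(=O)C1=CC(=O)[C@@H:2]2[CH2:8][N:6]=[CH:4][C@@H:3]2C1=O`, and you can read the groups at the reacting atoms straight off the structures. As drawn, from left to right, this step is a 1,3-dipolar cycloaddition of a nitrile ylide to an alkene. What is the small partner? It is a chain of three heavy atoms. C4 carries one hydrogen and a triple bond to N6, N6 carries the formal positive charge, and C8 is a methylene end with the formal negative charge. No further group sits on this chain. What is the larger partner? It is a six-membered ring with two ketone groups, and two ring carbons stand between them on each side. On one side you find C2 and C3, joined by a double bond, each with one hydrogen and each bonded to a ketone carbon. On the other side stands a second ring double bond, and one of its carbons carries the methyl ester group. Which ketone is next to that ester-bearing carbon? It is the one on C3. The ketone on C2 has a ring carbon with a hydrogen as its other neighbour. Which bonds change? Two bonds form: C4-C3 forms at the hydrogen-bearing end of the chain, and C8-C2 forms at the methylene end. C3-C2 drops to a single bond, and C4-N6 drops from a triple to a double bond. The product holds a new five-membered ring of C2, C8, N6, C4 and C3, fused to the old six-membered ring. C8 is now a methylene group between C2 and N6, C4 is an imine carbon with its hydrogen, and C2 and C3 each bear one hydrogen as stereocentres. Electronic energies in the gas phase, barriers from the complex of the two partners; both levels on geometries from B3LYP-D3(BJ)/def2-SVP. The barriers here count from the complex to which the two molecules first bind: at M06-2X/def2-TZVP it lies 8.2 kcal/mol below them, and from them the barrier would read -4.2 kcal/mol, a negative number. From M06-2X/def2-TZVP to ωB97M-V/def2-TZVP this step's barrier goes from 4.0 kcal/mol to 3.5 kcal/mol: by -0.5 kcal/mol. In its class, 193 steps computed alike, the same change comes to 0.0 kcal/mol in the median and to between -0.3 kcal/mol and +0.5 kcal/mol in eight of ten: this step lies under the lower end of that span. Between M06-2X/def2-TZVP and ωB97M-V/def2-TZVP the class's median move is small, 0.0 kcal/mol: on a next step of this class computed alike it is the allowance that counts: 0.5 kcal/mol around the barrier at M06-2X/def2-TZVP with the median added, as in eight of ten or more of these steps. For this step the sum is 4.0 kcal/mol and the barrier at ωB97M-V/def2-TZVP 3.5 kcal/mol: 0.5 kcal/mol apart, within the allowance; the allowance is the longer of the span's two sides, so a step beyond the span's nearer end can still lie within the allowance; without the median added the miss is 0.5 kcal/mol; this step is one of the 193 steps counted.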